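The ring in which the bonds change has six atoms at the transition state, and all of them can be picked out of the drawn reaction, `CC[c:6]1o[cH:4][cH:1][cH:8]1.C1COC([CH:9]=[O:7])O1>>CC[C@:6]12O[C@H:4]([CH:1]=[CH:8]1)[O:7][C@H:9]2C1OCCO1`. Four come from the ethylfuran: C6, which carries the ethyl group, then C8, C1 and C4 along the carbon side of the furan. Two come from the aldehyde: its carbon C9 and its oxygen O7. The step drawn here, read from left to right, is a hetero-Diels-Alder reaction of a diene with a heterodienophile.

As someone who plans reactions, I look at the bonds before I look at any number. C6-C9 forms. C4-O7 forms. C8-C1 rises to a double bond. C6-C8 drops to a single bond, C1-C4 drops to a single bond, and C9-O7 drops to a single bond. The ethyl group stays on C6, the dioxolane ring stays on C9, and the furan oxygen stays bonded to C6 and C4. The result is the bridged bicyclic product `CC[C@]12C=C[C@H](O[C@H]1C1OCCO1)O2`. The saddle point studied here is the exo one.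

The saddle point and the minima on both sides were optimised at B3LYP-D3(BJ)/def2-SVP, and every other level is a single point on those geometries. What does the barrier come to at each level? How far apart do the numbers lie? And which side of the reaction lies lower in energy at each level?

For the numbers that come next, the level is B3LYP-D3(BJ)/def2-SVP in the gas phase, the energies are given in electronic energy and a barrier is counted from the separated molecules, unless something else is named. The calculation starts from a barrier that comes to 17.6 kcal/mol above the separated molecules, in electronic energy at B3LYP-D3(BJ)/def2-SVP in the gas phase. The first single point brings a barrier that comes to 19.5 kcal/mol above the separated molecules, in electronic energy at M06-2X/6-311+G(d,p)//B3LYP-D3(BJ)/def2-SVP in the gas phase. The second, with a different basis set, brings a barrier that comes to 21.4 kcal/mol above the separated molecules, in electronic energy at M06-2X/def2-TZVP//B3LYP-D3(BJ)/def2-SVP in the gas phase. The third, with a different functional, arrives at a barrier that comes to 23.5 kcal/mol above the separated molecules, in electronic energy at ωB97X-D/def2-TZVP//B3LYP-D3(BJ)/def2-SVP in the gas phase.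

Now the two ends of the path. The level of the geometry has a reaction energy of 0.2 kcal/mol between the separate, relaxed molecules of the two sides, in electronic energy at B3LYP-D3(BJ)/def2-SVP in the gas phase. The first single point yields a reaction energy of -3.3 kcal/mol between the separate, relaxed molecules of the two sides, in electronic energy at M06-2X/6-311+G(d,p)//B3LYP-D3(BJ)/def2-SVP in the gas phase. From the second comes a reaction energy of -1.5 kcal/mol between the separate, relaxed molecules of the two sides, in electronic energy at M06-2X/def2-TZVP//B3LYP-D3(BJ)/def2-SVP in the gas phase. The third closes the series with a reaction energy of 1.3 kcal/mol between the separate, relaxed molecules of the two sides, in electronic energy at ωB97X-D/def2-TZVP//B3LYP-D3(BJ)/def2-SVP in the gas phase.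

Next I set each barrier beside the one from the level of the geometry, in the same order. For the first single point, with B3LYP-D3(BJ)/def2-SVP as the reference, M06-2X/6-311+G(d,p)//B3LYP-D3(BJ)/def2-SVP gives a barrier, counted from the separated molecules, that is 1.9 kcal/mol higher, in electronic energy in the gas phase. For the second, with B3LYP-D3(BJ)/def2-SVP as the reference, M06-2X/def2-TZVP//B3LYP-D3(BJ)/def2-SVP gives a barrier, counted from the separated molecules, that is 3.8 kcal/mol higher, in electronic energy in the gas phase. For the third, with B3LYP-D3(BJ)/def2-SVP as the reference, ωB97X-D/def2-TZVP//B3LYP-D3(BJ)/def2-SVP gives a barrier, counted from the separated molecules, that is 5.9 kcal/mol higher, in electronic energy in the gas phase.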